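How high is the barrier on this catalytic nickel step? Here it is, a carbene nickel alkyl chloride going over to a carbene nickel hydride chloride with a bound styrene: `[Ni:2](<-[C:1]1N(c2c(C(C)C)cccc2C(C)C)C=CN1c1c(C(C)C)cccc1C(C)C)([Cl:4])[CH2:6][CH2:3]c1ccccc1N(Cc1cc(=O)[nH][nH]1)C>>[NiH:2]<-1([Cl:4])(<-[CH:3](=[CH2:6]1)c1ccccc1N(Cc1cc([nH][nH]1)=O)C)<-[C:1]1N(c2c(cccc2C(C)C)C(C)C)C=CN1c1c(cccc1C(C)C)C(C)C`.

The step is the loss of a beta hydrogen from a nickel alkyl to the metal. As drawn, Ni2-H3 forms, and C3-H3 breaks; C3 joins Ni2 as part of the bound alkene. Energies and geometries were produced by OrbMol v2, which is a neural network potential. At the start Ni2 carries a bis(diisopropylphenyl) imidazolylidene carbene and chloride. The alkyl chain runs from Ni2 through C6 to C3, and C3 carries a benzene ring. Beside that bond the ring holds an amine nitrogen, which bears a methyl group and a methylene leading to a pyrazolone ring. At the start H3 and C3 are held by Ni2 in an agostic contact that is not drawn. At the start C6 stands across Ni2 from C1, at the end the former H3 from Cl4, and no rearranged form was computed.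

The forecaster had the structures, the type of step, the method and a remark on the start, and no number. The forecaster took the contact of C3-H3 with the metal as a start already primed, with that bond lying in the site opposite chloride and most of the reorganisation paid for. The forecaster judged the step to be mainly a hydrogen sliding from C3 to the metal, and reasoned that an electrophilic first-row nickel with a weakly donating chloride pulled on that bond, which argued for a small barrier. The carbene, held opposite C6, seemed to keep other ligands away and to leave the in-plane motion almost alone, while its strong donation took a little off the metal's electrophilicity. With C3 benzylic, the forecaster reasoned that the growing alkene gained from the aryl ring, which softened C3-H3 and made the step less uphill than for a simple alkyl. The forecaster counted the amino arm and its distant ring as spectators that added some crowding near C3. The forecaster also judged the lost carbon-hydrogen bond offset by the new hold of nickel on hydrogen and on the alkene, leaving the product, with its hydride opposite chloride and its alkene opposite the carbene, slightly uphill. The saddle was pictured as late-ish and near the product, with the nickel-hydrogen distance already short.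

OrbMol v2 imitates ωB97M-V/def2-TZVPD; a small network taught at that level on like steps corrected the electronic energies. All three points were computed with paired spins, as a singlet, and the electronic energies include no zero-point energy, while a hydrogen moves in this step. Counting starts at the first minimum, in gas-phase electronic energy. The step climbs a 3.4 kcal/mol barrier. The barrier comes from one initial conformer. On the barrier the forecaster said 6.0 kcal/mol, which is 2.6 kcal/mol too high. The second minimum sits 1.8 kcal/mol above the first. The guess of 3.0 kcal/mol for the end minus the start came out 1.2 kcal/mol too high.

Now the geometry. C3-H3 is 1.22 Å at the outset, and the angle C3-H3-Ni2 is 96° at the outset. At the outset Ni2-C3 reads 2.12 Å. At the outset Ni2-H3 is 1.61 Å, at the top 1.44 Å, at the finish 1.44 Å. The guess for Ni2-H3 at the saddle point, 1.49 Å, was 0.05 Å too long. No length is given for C3-H3 at the transition state, where the method is less sure. At the outset Ni2-C6 is 1.88 Å, at the top 2.00 Å. C6-C3 comes to 1.39 Å at the top, against 1.48 Å at the outset and 1.36 Å at the finish. At the outset Ni2-C1 is 1.95 Å, at the top 1.90 Å, at the finish 1.87 Å. Ni2-Cl4 moves from 2.18 Å at the outset to 2.23 Å at the top and to 2.26 Å at the finish. In one direction, forward or back, the barrier lies near the error of the method, and counting zero-point energy, less than one kcal/mol is left of the reverse barrier.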